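`CO[C:7]1=[C:2](O[Si](C)(C)C)[CH2:9][C:8](=O)[O:4][CH2:1]1>>CO[C:7]([C:2](O[Si](C)(C)C)=[CH2:9])=[CH2:1].O=[C:8]=[O:4]`

`CO[C:7]1=[C:2](Cl)[CH2:9][C:8](=O)[O:4][CH2:1]1>>CO[C:7]([C:2](Cl)=[CH2:9])=[CH2:1].O=[C:8]=[O:4]`

Each of the two reactions drawn here, read from left to right, is a retro-hetero-Diels-Alder loss of carbon dioxide from a 3,6-dihydro-2-pyranone to a diene.

The trimethylsiloxy member and the chloro member start from the same six-membered ring, which holds five carbons and one oxygen. Going round it, C7 carries a methoxy group and is double-bonded to C2; C2 is joined to the methylene carbon C9, C9 to the carbonyl carbon C8, C8 to the ring oxygen O4, O4 to the methylene carbon C1, and C1 back to C7. Both reactions make the same changes to this ring. Two bonds break: C9-C8 and C1-O4. No bond forms between atoms that were unbonded. In the same step, C9-C2 rises to a double bond, C7-C1 rises to a double bond, O4-C8 rises to a double bond, and C2-C7 drops to a single bond. The one group changed stands on C2: a trimethylsiloxy group in the trimethylsiloxy member, a chlorine atom in the chloro member. C2 belongs to neither of the two breaking bonds, and it is directly bonded to C9, an end of the breaking C9-C8 bond. Each reaction gives carbon dioxide, built from C8, O4 and the carbonyl oxygen, and a diene with the chain C9, C2, C7, C1, which keeps the methoxy group on C7 and the changed group on C2.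

Either member's barrier starts from the reactant at its lowest located minimum; the numbers compared are electronic energies in the gas phase; no structure is optimised anew for either level: the geometries are those of B3LYP-D3(BJ)/def2-SVP; gaps of 1.0 kcal/mol or less are left uncalled.

At B3LYP/def2-SVP, the trimethylsiloxy member has a barrier of 32.3 kcal/mol and the chloro member one of 41.0 kcal/mol; between the two lies a gap of 8.7 kcal/mol, the trimethylsiloxy member being the lower.

The trimethylsiloxy member's barrier stands at 30.8 kcal/mol and the chloro member's at 40.5 kcal/mol at B3LYP-D3(BJ)/def2-SVP; the gap is 9.7 kcal/mol, and the lower barrier is the trimethylsiloxy member's.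

From B3LYP/def2-SVP to B3LYP-D3(BJ)/def2-SVP the trimethylsiloxy member's barrier moves by -1.5 kcal/mol and the chloro member's by -0.5 kcal/mol; the gap, the chloro member's barrier less the trimethylsiloxy member's, goes from +8.7 kcal/mol to +9.7 kcal/mol: a move of 1.0 kcal/mol.

Over 387 counted pairs, made of 306 reactions of this class, the median size of a barrier's move is 0.9 kcal/mol, that of a gap's move 0.4 kcal/mol; 1.0 kcal/mol or less is the move of eight gaps in ten; of the 253 pairs whose gap is called at B3LYP/def2-SVP, the order at B3LYP-D3(BJ)/def2-SVP is the same in 236, the reverse in none and too close to call in 17; the count takes in this pair too.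

For a further pair of this class, the gap at B3LYP/def2-SVP stands for the gap at B3LYP-D3(BJ)/def2-SVP, give or take 1.0 kcal/mol in eight cases of ten; a barrier by itself moves by 0.9 kcal/mol in the median, at least twice as far as a gap (0.4 kcal/mol); these numbers are on the change of level alone, not on how true either level is.

Worked on this pair: a move of 1.0 kcal/mol, within the allowance of 1.0 kcal/mol; the order of the two holds, with the trimethylsiloxy member the lower at B3LYP/def2-SVP as at B3LYP-D3(BJ)/def2-SVP.

How often such an estimate holds was counted on some computed cases of the class; for further cases it may hold less often.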